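Mark up the bonds on `O=[C:6]1[CH2:1][CH2:3][N:2]1c1ccc(Cl)cc1>>O=[C:6]=[N:2]c1ccc(Cl)cc1.[CH2:1]=[CH2:3]`: C1-C6 and C3-N2 have to break, while C1-C3 and N2-C6 each rise to a double bond. The step drawn here, read from left to right, is a [2+2] cycloreversion of a beta-lactam to an alkene and an isocyanate.

The starting material is `O=[C:6]1[CH2:1][CH2:3][N:2]1c1ccc(Cl)cc1`. Its ring holds four atoms: the carbonyl carbon C6, the methylene carbons C1 and C3, and the nitrogen N2. Going round the ring, C6 is bonded to C1, C1 to C3, C3 to N2, and N2 back to C6. C6 carries a double bond to an oxygen outside the ring, so N2 and C6 make up an amide within the ring. N2 has no hydrogen. Its third bond goes to a benzene ring, and that ring has a chlorine para to the nitrogen. C1 and C3 each bear two hydrogens and no other substituent.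

Two of the four ring bonds are lost, C1-C6 and C3-N2, and these two share no atom. The other two ring bonds, C1-C3 and N2-C6, also share no atom, and each joins a pair of atoms that is already bonded in the starting material. No pair of atoms that is unbonded on the left of the arrow is bonded on the right. The carbon-oxygen double bond, the bond from N2 to the benzene ring, and the chlorine stand unchanged on both sides. One molecule gives two.

The products are `O=[C:6]=[N:2]c1ccc(Cl)cc1` and `[CH2:1]=[CH2:3]`. In the aryl product, the new unit is the isocyanate: C6 now bears two double bonds, one to N2 and one to oxygen, and N2 has two neighbours, C6 and the chlorophenyl group. The other product is ethene, made of two methylene ends, C1 and C3, joined by the new double bond.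

Both barriers count from the reactant at its lowest located minimum, at B3LYP-D3(BJ)/def2-SVP, with geometries and harmonic frequencies of that level, as an ideal gas at 298.15 K and 1 atm; in this class one molecule passes through the saddle point. The Gibbs free energy of activation is the electronic barrier plus the changes in zero-point energy and thermal enthalpy, plus the entropy term, which is minus the temperature times the change in entropy. This reaction's barrier: 58.4 kcal/mol in electronic energy, 53.6 kcal/mol in free energy; the correction is -4.8 kcal/mol. By itself the entropy term is -1.9 kcal/mol: on one molecule's way to the saddle point, translation and nearly all rotation stay as they were. 43 reactions counted for the class: a median correction of -3.8 kcal/mol, four in five between -4.8 kcal/mol and -2.3 kcal/mol; here it lies at the lower end of that range. Among these reactions a correction of -3.8 kcal/mol brought the electronic barrier to the one in free energy, within a margin of 1.5 kcal/mol, in at least four cases in five. Here: 54.6 kcal/mol with the median correction, 53.6 kcal/mol by the calculation: 1.0 kcal/mol apart, inside the margin.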